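Which bonds have to be made and which have to be broken can be read by atom label from the drawing: `COC(=O)[C:7](/[CH:3]=[N:8]/C1CC1)=[N+:1]=[N-:2]>>COC(=O)[c:7]1[cH:3][n:8](C2CC2)[n:2][n:1]1`. The step drawn here, read from left to right, is a ring closure of an alpha-diazoimine to a 1,2,3-triazole.

One bond has to be made, N8-N2, and none has to be broken. On the left stands one molecule, a methyl ester whose alpha carbon, C7, is also the carbon of a diazo group. N1 is the inner nitrogen of that group and carries a formal positive charge; N2 is the outer nitrogen and carries a formal negative charge. C7 also bears the imine carbon C3, which has one hydrogen and a double bond to N8. N8 carries a cyclopropyl group and no formal charge. The new bond joins the outer diazo nitrogen to the imine nitrogen.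

On the right stands one molecule again, with the same atoms: a methyl ester of a five-membered ring made of two carbons and three nitrogens, with no formal charge on any atom. With the ring written in alternating bonds, N8-C3 and C7-N1 each drop to a single bond, and C3-C7, a single bond on the left, gains double-bond character. N1-N2 is drawn double on the left and is a ring bond on the right.

A single level serves throughout, B3LYP-D3(BJ)/def2-SVP in the gas phase, for geometries and harmonic frequencies too; throughout this class one molecule becomes another; a reaction energy here is the product side's energy less the reactant side's, taken between the reactant and the product, each at its lowest located minimum. This step's reaction energy is -14.5 kcal/mol in electronic energy and -12.5 kcal/mol with zero-point energy: a correction of +2.0 kcal/mol. Every vibration keeps some energy even at absolute zero, its zero-point energy; no molecule is gained or lost here, so the correction reflects stiffer or softer vibrations, not more or fewer of them. Across all classes, over 14,077 computed steps in which one molecule becomes another (none larger than 26 non-hydrogen atoms), the median of the corrections is 0.0 kcal/mol and four in five fall between -0.9 kcal/mol and +1.8 kcal/mol; so a step of no known class is estimated by its electronic reaction energy unchanged, with 1.8 kcal/mol as the margin. Set apart as this class, 92 counted steps show a median correction of +2.1 kcal/mol, with +1.8 kcal/mol to +2.5 kcal/mol for four in five; this step's own correction lies inside that range. To estimate the reaction energy with zero-point energy of a further step of this class, add 2.1 kcal/mol to its electronic reaction energy and allow 0.4 kcal/mol, as far as that range reaches from the median; the two margins come from how far the corrections scatter; the error of the level itself is in neither. Worked on this step, the rule by the count of molecules keeps -14.5 kcal/mol; computed: -12.5 kcal/mol; 2.0 kcal/mol apart, outside the count's margin of 1.8 kcal/mol. With the class's median instead, -14.5 kcal/mol plus 2.1 kcal/mol makes -12.4 kcal/mol, 0.1 kcal/mol away from the computed -12.5 kcal/mol, inside the class's margin of 0.4 kcal/mol; the nearer estimate is the class's.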